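Which bonds change in this reaction, and what can I say about its barrier?

Good question, and the groups as drawn are the place to begin: `COc1cccc(-c2cc[c:7]([N+:5]#[C-:6])cc2)c1>>COc1cccc(-c2cc[c:7]([C:6]#[N:5])cc2)c1`. The labelled carbon C7 belongs to a benzene ring, and it carries the isocyano group through N5. That group has two atoms: N5 is bound to C7 and to C6, while C6 is terminal and bound to N5 alone. N5 bears a formal positive charge, C6 bears a formal negative charge, and a triple bond joins them. The two ring neighbours of C7 are plain ring carbons, each with a hydrogen. Para to C7 on the same ring stands a second benzene ring, joined by a single bond. That second ring carries a methoxy group, meta to the link between the rings. Each of the two rings has six carbon atoms.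

The step drawn here, read from left to right, is a rearrangement of an isocyanide to a nitrile.

Now to your question on the bonds. Two bonds change, and both of them are at C7: C7-N5 breaks and C7-C6 forms. C7 keeps its two ring bonds on both sides of the arrow. N5 and C6 are joined by a triple bond in both drawings, so that link gets no word of change. The methoxy group, the second ring and the ring hydrogens appear in both structures with the same connections. The two structures hold the same atoms, one molecule on each side. What is new in the product is the cyano group on the ring: C7 now bears C6, C6 bears a terminal N5, and neither atom carries a formal charge.

Both barriers count from the reactant at its lowest located minimum, at B3LYP-D3(BJ)/def2-SVP, with geometries and harmonic frequencies of that level, as an ideal gas at 298.15 K and 1 atm; in this class one molecule passes through the saddle point. A Gibbs free energy of activation adds to the electronic barrier the changes in zero-point energy, thermal enthalpy and, times minus the temperature, entropy. The barrier goes from 42.0 kcal/mol in electronic energy to 40.5 kcal/mol in free energy: by -1.5 kcal/mol. Over 192 counted reactions of the class: a median of -1.5 kcal/mol, -1.9 kcal/mol to -1.3 kcal/mol for four in five; here it lies inside that range. What to try on a further reaction of the class: take off 1.5 kcal/mol, allow a margin of 0.4 kcal/mol; at least four cases in five stayed inside that. Here: 42.0 kcal/mol less 1.5 kcal/mol leaves 40.5 kcal/mol, against 40.5 kcal/mol computed: 0.0 kcal/mol apart, inside the margin.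

How often such an estimate holds was counted on some computed cases of the class; for further cases it may hold less often.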